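What can be said about the barrier of this reaction before anything is computed for the molecule itself? The drawings come first. The whole change is `[H]/[C-:2]=[N+:5](\O)C(C)=O.C[CH3:6]>>CC(=O)[N:5](O)[CH2:2][CH2:6]C`. One reactant, `[H]/[C-:2]=[N+:5](\O)C(C)=O`, carries a formal negative charge on C2 and a formal positive charge on N5; N5 also bears a hydroxyl group and an acetyl group. The other reactant is ethane, `C[CH3:6]`. In the product `CC(=O)[N:5](O)[CH2:2][CH2:6]C`, C2 has become a saturated carbon that holds both the former H6 and C6. Read off the structures, C2-H6 forms, C2-C6 forms, and C6-H6 breaks, so C2 enters a carbon-hydrogen bond of ethane. C2, H6 and C6 form a three-membered ring at the transition state, and N5 lies outside it.

By what is this case grouped with others, and over how many of them are the statistics counted?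

The class is defined by the bonds that form, break and change their bond order (C2-H6 and C2-C6 form, C6-H6 breaks, and C2-N5 changes its bond order), by two reactant molecules and by the RGD1 data set, computed anew at B3LYP-D3(BJ)/def2-SVP; nothing else is shared by rule. The numbers of the class are counted over 36 of the reactions of this class from the RGD1 data set that we have computed anew, each with a path of our own that joins its two ends.

The geometry of the saddle point is the first thing to ask of such a collection. How stretched is the breaking bond, and how close has the hydrogen come to C2? Among the counted reactions the calculations give a median C6-H6 length of 1.45 Å at the transition states of the class and a 90th-percentile C2-H6 length of 1.24 Å. From these statistics a length can be proposed for the present case, bond by bond. For the new bond to hydrogen, the class card's estimate of 1.22 Å for C2-H6 at the transition state, made without this reaction, came out exactly right. For the carbon-carbon contact, the class card's estimate of 2.30 Å for C2-C6 at the transition state, made without this reaction, came out 0.02 Å too long. For the bond of ethane that is given up, the class card's estimate of 1.45 Å for C6-H6 at the transition state, made without this reaction, came out 0.07 Å too long. The optimised saddle point of this reaction itself has 1.22 Å for C2-H6 and 2.28 Å for C2-C6 and 1.38 Å for C6-H6 at the transition state. As to its place along the path, the transition state is central.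

Now the energies, and a convention is needed for them: energies are given in electronic energy at ωB97M-V/def2-TZVP//B3LYP-D3(BJ)/def2-SVP in the gas phase, unless something else is named, and a barrier is counted from the complex of the two partners. The anchor is a median barrier of the class of 29.7 kcal/mol in electronic energy above the complex of the two partners. How broad is the spread around it? The distribution runs from a 10th-percentile barrier of the class of 23.3 kcal/mol to a 90th-percentile barrier of the class of 39.7 kcal/mol. The counted reactions also show a median reaction energy of the class of -51.1 kcal/mol in electronic energy.

What does this give for the present molecule? Here the class card's estimate of 29.8 kcal/mol for the barrier in electronic energy above the complex of the two partners at ωB97M-V/def2-TZVP//B3LYP-D3(BJ)/def2-SVP in the gas phase, made without this reaction, came out 7.5 kcal/mol too high. How reliable is this procedure across the counted reactions? Its own test yields a mean absolute error of 5.3 kcal/mol for the card's own estimate of the barrier in electronic energy (the median of the other members), each member left out in turn.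

What remains is the case's own calculation. For the overall change it finds a reaction energy of -63.9 kcal/mol in electronic energy between the minima at the two ends of the path at ωB97M-V/def2-TZVP//B3LYP-D3(BJ)/def2-SVP in the gas phase. The climb to the saddle point comes out as a barrier of 22.3 kcal/mol in electronic energy above the complex of the two partners at ωB97M-V/def2-TZVP//B3LYP-D3(BJ)/def2-SVP in the gas phase.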